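`CO[C:2]1=[CH:6]C[CH:5]=[CH:8]1.N#C[C:9]#[CH:3]`

Six atoms, C2, C6, C9, C3, C5 and C8, make up the ring of reacting atoms at the saddle point of this step: `CO[C:2]1=[CH:6]C[CH:5]=[CH:8]1.N#C[C:9]#[CH:3]>>CO[C:2]1=[CH:8][C@H:5]2C[C@@H:6]1[C:9](C#N)=[CH:3]2`.

The step drawn here, read from left to right, is a Diels-Alder reaction with an alkyne as the dienophile.

The diene, `CO[C:2]1=[CH:6]C[CH:5]=[CH:8]1`, is a five-membered carbocycle with two carbon-carbon double bonds, C6-C2 and C8-C5. The single bond C2-C8 joins them, so the chain C6, C2, C8, C5 is the diene unit, with C6 and C5 at its ends. The fifth ring atom is a methylene carbon, bonded to both C6 and C5, and none of its bonds changes. C2, an inner atom of the diene, bears a methoxy group through its oxygen, while C6, C8 and C5 bear one hydrogen each. The dienophile, `[CH:3]#[C:9]C#N`, is cyanoacetylene: C9 and C3 share a triple bond, C9 bears the cyano group and C3 bears one hydrogen.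

Two bonds form in this step. C6-C9 joins one end of the diene to the alkyne carbon with the cyano group, and C5-C3 joins the other end to the alkyne carbon with the hydrogen. Four further bonds change their order in the same step. C6-C2 drops to a single bond, and C8-C5 drops to a single bond. C2-C8 rises to a double bond. C9-C3, a triple bond in the alkyne, is a double bond in the product.

The product, `CO[C:2]1=[CH:8][C@@H:5]2[CH:3]=[C:9](C#N)[C@H:6]1C2`, is bicyclic: a new six-membered ring of C6, C9, C3, C5, C8 and C2, bridged across C6 and C5 by the methylene carbon. C5 and C6 are now bridgehead stereocentres with one hydrogen each, and C6 stands between the methoxy-bearing C2 and the cyano-bearing C9.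

Both barriers count from the separated molecules, at B3LYP-D3(BJ)/def2-SVP, with geometries and harmonic frequencies of that level, as ideal gases at 298.15 K and 1 atm each; in this class two molecules meet at the saddle point.

The Gibbs free energy of activation is the electronic barrier plus the changes in zero-point energy and thermal enthalpy, plus the entropy term, which is minus the temperature times the change in entropy.

10.0 kcal/mol in electronic energy, 22.4 kcal/mol in free energy: a correction of +12.4 kcal/mol.

Two molecules become one unit at the saddle point, so free motion turns into vibration: the entropy term alone comes to +11.8 kcal/mol.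

78 reactions counted for the class: a median correction of +12.2 kcal/mol, four in five between +11.3 kcal/mol and +12.6 kcal/mol; here it lies inside that range.

Among these reactions a correction of +12.2 kcal/mol brought the electronic barrier to the one in free energy, within a margin of 0.9 kcal/mol, in at least four cases in five.

10.0 kcal/mol plus 12.2 kcal/mol makes 22.2 kcal/mol; computed: 22.4 kcal/mol; the gap, 0.2 kcal/mol, lies inside the margin.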